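A: Start from the drawing, `C=[C:8](N)[N:1](N)[C:5](O)=[O:7]`. N1 carries three things: an amino group, the vinylic carbon C8, and the carboxyl carbon C5. C8 bears an amino group of its own and a terminal methylene group. C5 holds a hydroxyl group and the carbonyl oxygen O7.

B: And the product?

A: `C=[C:8](N)[O:7]/[C:5](O)=[N:1]/N`. The carbon C8 has moved from nitrogen to oxygen. C8-O7 forms and N1-C8 breaks. As drawn, N1-C5 rises to a double bond and C5-O7 drops to a single bond.

B: O7 and N1 both sit on C5, so the migrating carbon bridges two neighbours of one atom. What does that make of the saddle point?

A: The reacting atoms N1, C5, O7 and C8 form a ring of four atoms at the saddle point.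

B: Where were the geometries found?

A: The saddle point and the minima on both sides were optimised at B3LYP-D3(BJ)/def2-SVP in the gas phase. Every other level is a single point on those structures.

B: Then state the convention ahead of any energy.

A: Gladly: unless something else is named, an energy here is an electronic energy at B3LYP-D3(BJ)/def2-SVP in the gas phase, and a barrier is counted from the minimum at the reactant end of the path.

B: How high is the barrier at each of the levels?

A: For this migration, with the saddle point and the minima on both sides kept as optimised at B3LYP-D3(BJ)/def2-SVP, the barrier in electronic energy above the minimum at the reactant end of the path in the gas phase comes to 67.4 kcal/mol at B3LYP-D3(BJ)/def2-SVP, 67.2 kcal/mol at B3LYP/def2-SVP, 69.6 kcal/mol at M06-2X/def2-TZVP and 67.4 kcal/mol at ωB97M-V/def2-TZVP.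

B: And the reaction energy, beginning at the geometry's own level?

A: The calculation finds a reaction energy in electronic energy between the minima at the two ends of the path at B3LYP-D3(BJ)/def2-SVP in the gas phase that comes to 28.4 kcal/mol. Leaving the dispersion term out yields a reaction energy in electronic energy between the minima at the two ends of the path at B3LYP/def2-SVP//B3LYP-D3(BJ)/def2-SVP in the gas phase that comes to 27.3 kcal/mol. Next comes a reaction energy in electronic energy between the minima at the two ends of the path at M06-2X/def2-TZVP//B3LYP-D3(BJ)/def2-SVP in the gas phase that comes to 24.5 kcal/mol. The remaining level has a reaction energy in electronic energy between the minima at the two ends of the path at ωB97M-V/def2-TZVP//B3LYP-D3(BJ)/def2-SVP in the gas phase that comes to 25.6 kcal/mol.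

B: Now the shifts of the barrier against the geometry's own level. What does the dispersion term do?

A: Here, at B3LYP-D3(BJ)/def2-SVP, in electronic energy, the D3(BJ) dispersion term moves the barrier, counted from the minimum at the reactant end of the path, by 0.2 kcal/mol, which counts as about the same.

B: And the two single-point levels with the other basis set?

A: Taking them in turn, in electronic energy in the gas phase, the change from B3LYP-D3(BJ)/def2-SVP to M06-2X/def2-TZVP//B3LYP-D3(BJ)/def2-SVP raises the barrier, counted from the minimum at the reactant end of the path, by 2.2 kcal/mol.

B: The other one?

A: For that one, in electronic energy in the gas phase, the change from B3LYP-D3(BJ)/def2-SVP to ωB97M-V/def2-TZVP//B3LYP-D3(BJ)/def2-SVP moves the barrier, counted from the minimum at the reactant end of the path, by 0.0 kcal/mol, which counts as about the same.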